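Notes to self, drawing first: `C[BH-:4](C)/[O+:8]=[CH:2]/C>>C[B:4](C)[O:8][CH2:2]C`. As drawn, from left to right, this step is a hydride shift from boron to carbon in the Lewis adduct of a borane and a carbonyl compound. On the left, in `C/[CH:2]=[O+:8]/[BH-:4](C)C`, B4 bears two methyl groups plus the reacting hydrogen H4, and C2 bears one methyl group and one hydrogen of its own. The formal charges sit on B4, negative, and O8, positive, and C2-O8 is drawn as a double bond. On the right stands `C[CH2:2][O:8][B:4](C)C`, an ethoxy group on a dimethylboron centre, neutral as drawn, with no formal charge on any atom. New on the product side is the H4-C2 bond, and the B4-H4 bond is gone. C2-O8 drops to a single bond. C2 is now the methylene carbon of the ethoxy group, with the former H4 as its second hydrogen. B4 is four-coordinate on the left and three-coordinate on the right. A single level serves throughout, B3LYP-D3(BJ)/def2-SVP in the gas phase, for geometries and harmonic frequencies too; throughout this class one molecule becomes another; each reaction energy is the difference between the reactant and the product, each at its lowest located minimum: what the product side has, less what the reactant side has. This step's reaction energy is -44.4 kcal/mol in electronic energy and -41.9 kcal/mol with zero-point energy: a correction of +2.5 kcal/mol. Every vibration keeps some energy even at absolute zero, its zero-point energy; no molecule is gained or lost here, so the correction reflects stiffer or softer vibrations, not more or fewer of them. Over all 14,077 computed steps in which one molecule becomes another, whatever their class, none larger than 26 non-hydrogen atoms, around a median of 0.0 kcal/mol, four in five of the corrections lie from -0.9 kcal/mol to +1.8 kcal/mol; for any such step of a class not counted here the electronic reaction energy stands as the estimate; margin 1.8 kcal/mol. For the 253 steps counted in this class alone the correction has a median of +2.6 kcal/mol and spans +2.1 kcal/mol to +2.8 kcal/mol in four cases of five; this step lies inside that range. Knowing the class sharpens the estimate: add 2.6 kcal/mol to the electronic reaction energy of a further step to reach the one with zero-point energy, margin 0.5 kcal/mol, that range's farthest reach from its median; what the margin covers is the correction's spread, not the error of a reaction energy. On this step the coarser rule adds nothing: -44.4 kcal/mol against -41.9 kcal/mol computed, 2.5 kcal/mol apart, outside the coarser rule's margin of 1.8 kcal/mol. By the class's rule the estimate is -44.4 kcal/mol plus 2.6 kcal/mol, or -41.8 kcal/mol: a gap of 0.1 kcal/mol to the computed -41.9 kcal/mol, inside that rule's margin of 0.5 kcal/mol; of the two the class's rule lands nearer.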